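For the step `N#C[C@H:7]([C:1]#[CH:2])[CH2:6][OH:3]>>N#C[CH:7]1[CH:2]=[CH:1]1.[O:3]=[CH2:6]`, how high is the barrier and how do the bonds change along the path?

C7 carries the cyano group and a hydrogen, and it is joined to the alkyne carbon C1 and to the methylene carbon C6. C2 is the terminal alkyne carbon, and C6 bears the hydroxyl group O3-H3. Two bonds must form, C1-H3 and C7-C2, and two must break, O3-H3 and C6-C7. O3-C6 rises to a double bond. C6 and O3 leave as `C=O`. C1-C2, drawn as a triple bond in the reactant, is a double bond in the three-membered ring of `N#C[CH:7]1[CH:2]=[CH:1]1`, which holds C7, C1 and C2 and keeps the cyano group on C7.

From these structures the forecaster reasoned that the cyano group would ease the loss of formaldehyde from C7. Ring closure was expected to demand a severe bend of the alkyne. The forecaster concluded that this closure would become favourable only once C6-C7 was essentially gone. Hydrogen transfer and cleavage of C6-C7 should therefore lead, with C7-C2 forming late. The path would then run through one transition state in two recognizable stages, fragmentation and then ring closure. The new ring was expected to make the products the uphill end of the step, so the transition state should lie late, close to the products. The forecaster judged the geometry of the hydrogen transfer to be poor, and it expected the bent alkyne and the new ring to add to the barrier. The forecaster estimated the barrier from these costs.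

Unless something else is named, an energy here is an electronic energy at B3LYP-D3(BJ)/def2-SVP in the gas phase, and a barrier is counted from the minimum at the reactant end of the path. Charges are IAO charges and bond orders are Wiberg bond orders in the IAO basis.

Now follow H3 between O3 and C1, and watch C6-C7 and C7-C2. 25% into the stretch of the path in which the bonds change, the electronic energy at B3LYP-D3(BJ)/def2-SVP in the gas phase stands at 66.2 kcal/mol above the minimum at the reactant end of the path; C1-H3 is 1.37 Å long (bond order 0.38), C7-C2 is 2.31 Å long (0.17), O3-H3 is 1.23 Å long (0.49), C6-C7 is 1.88 Å long (0.73).

Where does the transition state lie? The transition state comes at 38% of the stretch of the path in which the bonds change. For the height of this saddle point, the calculation gives a barrier of 83.2 kcal/mol in electronic energy above the minimum at the reactant end of the path at ωB97M-V/def2-TZVP//B3LYP-D3(BJ)/def2-SVP in the gas phase. The path itself has a barrier of 73.7 kcal/mol in electronic energy above the minimum at the reactant end of the path at B3LYP-D3(BJ)/def2-SVP in the gas phase. The blind forecast of 65.0 kcal/mol for the barrier in electronic energy above the minimum at the reactant end of the path at B3LYP-D3(BJ)/def2-SVP in the gas phase came out 8.7 kcal/mol too low. For the place of the transition state among the bond changes: the blind forecast that the transition state would be late does not hold: the four forming and breaking bonds have made 59% of their change in bond order at the transition state, on average: by that measure (under 40% early, over 60% late) it is central; where it lies on the way, in per cent of the stretch, is another measure.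

In what sequence do the bonds change? Along the path O3-H3 changes before C7-C2, and along the path C7-C2 lags behind C1-H3. The blind forecast that C6-C7 would change before C7-C2 along the path has the numbers leaning in its favour: they put C6-C7 ahead, though not by enough on every measure for a firm call. The forecast that the path would run in two stages does not hold: the path has a single stage.

Next look at C6-C7 and C7-C2. 49% into the stretch of the path in which the bonds change, the electronic energy at B3LYP-D3(BJ)/def2-SVP in the gas phase stands at 71.6 kcal/mol above the minimum at the reactant end of the path; C1-H3 is 1.12 Å long (bond order 0.78), C7-C2 is 2.17 Å long (0.47), O3-H3 is 1.67 Å long (0.11), C6-C7 is 2.11 Å long (0.32). The point at 49% of that stretch is not the path's end: its energy stands 47.8 kcal/mol above the minimum at the product end of the path. The step has a reaction energy of 23.8 kcal/mol in electronic energy between the minima at the two ends of the path at B3LYP-D3(BJ)/def2-SVP in the gas phase.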